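Start with what the forecaster could see, and what not. It had the two drawn structures, the open chain `C/[N:2]=[C:3](O)/[N:4]=[N:7]/C` and the ring `C[n:2]1[n:7](C)[n:4][c:3]1O`, the list of bonds that change, and the level and medium. It had no energy, no length and no bond order from the calculation.

What do you read off the drawings yourself? The chain runs from N2 through C3 and N4 to N7. N2 and N7 each bear a methyl group, and C3 bears the hydroxyl group. N7-N2 forms, so the chain closes on itself. The product has a ring of four atoms, three of them nitrogen.

How did the forecast go from there? The forecaster reasoned that this is a four-electron ring closure of a conjugated chain. It reasoned that the methyl groups on the end atoms would have to rotate to bring the ends into overlap. The forecaster thought the small ring would be costly to build, and it thought the open chain would be stabilised by delocalisation. The forecaster concluded that the closure should run against the energy. It reasoned that the barrier would hold the opening barrier of the ring with the cost of the closure on top. The forecaster inferred that the saddle point should look like the ring product, and it expected the new bond there to be somewhat stretched against its final value.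

Now to the calculation, and you begin with geometry. At the saddle point the reacting atoms form a ring of four atoms, and the path has a single stage. How close have the two ends come? The optimised saddle point has N7-N2 at 1.97 Å at the transition state, and for reference the closed ring has N7-N2 at 1.47 Å at the product end of the path. The blind forecast of 1.95 Å for N7-N2 at the transition state was 0.02 Å too short, which counts as a hit.

Next you want an energy, and that needs a convention: the level is M06-2X/def2-TZVP//B3LYP-D3(BJ)/def2-SVP in the gas phase and the energies are given in electronic energy, unless something else is named; a barrier is counted from the minimum at the reactant end of the path. How high is the climb? Two other functionals can be set beside it, namely a barrier of 43.0 kcal/mol in electronic energy above the minimum at the reactant end of the path at B3LYP-D3(BJ)/def2-SVP in the gas phase and a barrier of 46.0 kcal/mol in electronic energy above the minimum at the reactant end of the path at ωB97M-V/def2-TZVP//B3LYP-D3(BJ)/def2-SVP in the gas phase. The reference value is a barrier of 47.9 kcal/mol in electronic energy above the minimum at the reactant end of the path at M06-2X/def2-TZVP//B3LYP-D3(BJ)/def2-SVP in the gas phase. On this height, the blind forecast of 43.0 kcal/mol for the barrier in electronic energy above the minimum at the reactant end of the path at M06-2X/def2-TZVP//B3LYP-D3(BJ)/def2-SVP in the gas phase was 4.9 kcal/mol too low. The ring itself lies at a reaction energy of 20.5 kcal/mol in electronic energy between the minima at the two ends of the path at M06-2X/def2-TZVP//B3LYP-D3(BJ)/def2-SVP in the gas phase.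

Where along the path does the saddle point stand? For that you look at bond orders, and a word on definitions comes with them: the charges are IAO charges and the bond orders are of Wiberg's kind, in the IAO basis, at B3LYP-D3(BJ)/def2-SVP. The new bond shows an N7-N2 bond order of 0.56 at the transition state, and N7-N2 has covered 57% of the way to its product bond order. Around the rest of the ring you find a C3-N2 bond order of 1.30, a C3-N4 bond order of 1.44 and an N4-N7 bond order of 1.29. As to the position of the saddle point, the blind forecast that the transition state would be late does not hold: this is a central transition state.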